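Straight from the drawing, the groups at the reacting atoms: `CC(=O)[C:1](/[CH:2]=[N:6]/C)=[CH:8]/[O:9][C:3](C)=O>>CC(=O)/[C:1](=[CH:2]/[N:6](C)[C:3](C)=O)[CH:8]=[O:9]`. As drawn, from left to right, this step is a 1,5-shift of an acyl group from oxygen to nitrogen. In the reactant, N6 is an imine nitrogen: it carries a methyl group and is double-bonded to C2, which bears one hydrogen. C2 is joined by a single bond to C1, which carries an acetyl group and is double-bonded to C8. C8 bears one hydrogen and O9. O9 is the ester oxygen of an acetate: its acyl carbon C3 bears a methyl group and a carbonyl oxygen. N6 and O9 are the two ends of the five-atom chain N6, C2, C1, C8, O9, and C3 is bonded to O9. The acyl carbon C3 changes partner: O9-C3 breaks and N6-C3 forms. Along the chain, N6-C2 drops to a single bond, C2-C1 rises to a double bond, C1-C8 drops to a single bond and C8-O9 rises to a double bond. In the product, N6 is an amide nitrogen bearing the acetyl group, and C8 with O9 is a new aldehyde group on C1. Geometries from B3LYP-D3(BJ)/def2-SVP; on them electronic energies in the gas phase, barriers from the reactant at its lowest located minimum. 10.3 kcal/mol at M06-2X/def2-TZVP, 9.5 kcal/mol at ωB97M-V/def2-TZVP: this step's barrier moves by -0.8 kcal/mol between the two. That move has a median of -0.9 kcal/mol in its class (146 steps computed alike) and runs from -1.8 kcal/mol to -0.5 kcal/mol in eight of ten: this step lies inside that span. What carries over to a next step computed alike is the barrier at M06-2X/def2-TZVP plus the class's median, with an allowance of 0.9 kcal/mol, as an estimate of the barrier at ωB97M-V/def2-TZVP: in the class itself that held for eight of ten or more of the steps. Left as it stands, this step's 10.3 kcal/mol at M06-2X/def2-TZVP lies 0.8 kcal/mol from its barrier at ωB97M-V/def2-TZVP; adding the median gives 9.4 kcal/mol and leaves 0.1 kcal/mol: within the allowance. This step is one of the 146 steps counted.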